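`FC(F)(F)[C:1](=[N+:2]=[N-:9])/[CH:8]=[N:7]/c1ccncc1`

I start with what is drawn. C1 bears the trifluoromethyl group and the diazo unit, with N2 in the middle and N9 at the end. Beside C1 sits C8, which has one hydrogen and a double bond to N7. N7 bears the pyridyl group. The step as drawn: `FC(F)(F)[C:1](=[N+:2]=[N-:9])/[CH:8]=[N:7]/c1ccncc1>>FC(F)(F)[c:1]1[n:2][n:9][n:7](-c2ccncc2)[cH:8]1`. As drawn, from left to right, this step is a ring closure of an alpha-diazoimine to a 1,2,3-triazole. I look at the ends of the chain. N7-N9 is the new bond. N7-C8 and C1-N2 drop to single bonds, and C8-C1 rises to a double bond. The product holds a five-membered ring.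

From the structures one would expect the lone pair on N7 to attack N9. The forecaster thought the trifluoromethyl group would make N9 a better electrophile. The pyridyl group should weaken N7 as a nucleophile somewhat, but its lone pair should stay available. The forecaster concluded that the barrier would lie a bit below that of an unactivated case. The forecaster expected the reaction to run downhill, since a diazo compound would carry stored energy and the triazole would gain a new sigma bond. It reasoned that lost conjugation between imine and pyridine would take some of that back.

Now I need a number. Unless something else is named, an energy here is an electronic energy at ωB97M-V/def2-TZVP on geometries from B3LYP-D3(BJ)/def2-SVP in the gas phase and a barrier is counted from the reactant at its lowest located minimum. The calculation gives an 8.9 kcal/mol barrier at ωB97M-V/def2-TZVP//B3LYP-D3(BJ)/def2-SVP in the gas phase, in electronic energy, above the reactant at its lowest located minimum. The blind forecast of 15.0 kcal/mol for the barrier in electronic energy above the reactant at its lowest located minimum at ωB97M-V/def2-TZVP//B3LYP-D3(BJ)/def2-SVP in the gas phase turned out 6.1 kcal/mol too high.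

That is my baseline, and I add terms to it one at a time. The first correction brings me to an 8.6 kcal/mol barrier at ωB97M-V/def2-TZVP//B3LYP-D3(BJ)/def2-SVP in the gas phase, in electronic energy with zero-point energy, above the reactant at its lowest located minimum. The enthalpy of activation is the heat content of the saddle point minus that of the reactant, with zero-point and thermal energy included. Enthalpy comes out as an 8.1 kcal/mol barrier at ωB97M-V/def2-TZVP//B3LYP-D3(BJ)/def2-SVP in the gas phase, in enthalpy, above the reactant at its lowest located minimum. Free energy is next, and I get a 9.1 kcal/mol barrier at ωB97M-V/def2-TZVP//B3LYP-D3(BJ)/def2-SVP in the gas phase, in free energy (harmonic, 1 atm), above the reactant at its lowest located minimum. I change the treatment of the low modes and arrive at a 9.1 kcal/mol barrier at ωB97M-V/def2-TZVP//B3LYP-D3(BJ)/def2-SVP in the gas phase, in free energy (low modes after Grimme, 1 atm), above the reactant at its lowest located minimum. Then I change the standard state and note a 9.1 kcal/mol barrier at ωB97M-V/def2-TZVP//B3LYP-D3(BJ)/def2-SVP in the gas phase, in free energy (harmonic, 1 M), above the reactant at its lowest located minimum. Both changes at once give a 9.1 kcal/mol barrier at ωB97M-V/def2-TZVP//B3LYP-D3(BJ)/def2-SVP in the gas phase, in free energy (low modes after Grimme, 1 M), above the reactant at its lowest located minimum.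

Now I keep the geometries and swap the level. One set of structures, the saddle point and the minima on both sides as optimised at B3LYP-D3(BJ)/def2-SVP, gives a barrier in electronic energy above the reactant at its lowest located minimum in the gas phase of 6.2 kcal/mol at B3LYP-D3(BJ)/def2-SVP, 7.5 kcal/mol at B3LYP-D3(BJ)/def2-TZVP, 10.4 kcal/mol at M06-2X/6-311+G(d,p), 8.7 kcal/mol at ωB97X-D/6-311+G(d,p) and 8.9 kcal/mol at ωB97M-V/def2-TZVP. I take the shifts in turn. From B3LYP-D3(BJ)/def2-SVP to B3LYP-D3(BJ)/def2-TZVP//B3LYP-D3(BJ)/def2-SVP the barrier, counted from the reactant at its lowest located minimum, rises by 1.3 kcal/mol; both barriers are in electronic energy in the gas phase. Then, from B3LYP-D3(BJ)/def2-SVP to ωB97X-D/6-311+G(d,p)//B3LYP-D3(BJ)/def2-SVP the barrier, counted from the reactant at its lowest located minimum, rises by 2.5 kcal/mol; both barriers are in electronic energy in the gas phase. Finally, from B3LYP-D3(BJ)/def2-SVP to M06-2X/6-311+G(d,p)//B3LYP-D3(BJ)/def2-SVP the barrier, counted from the reactant at its lowest located minimum, rises by 4.2 kcal/mol; both barriers are in electronic energy in the gas phase.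

Last, where the step leads. I settle on a -22.7 kcal/mol reaction energy at ωB97M-V/def2-TZVP//B3LYP-D3(BJ)/def2-SVP in the gas phase, in electronic energy, between the reactant and the product, each at its lowest located minimum. The blind forecast of -35.0 kcal/mol for the reaction energy in electronic energy between the reactant and the product, each at its lowest located minimum at ωB97M-V/def2-TZVP//B3LYP-D3(BJ)/def2-SVP in the gas phase turned out 12.3 kcal/mol too low. The path ends at a -23.0 kcal/mol reaction energy at ωB97M-V/def2-TZVP//B3LYP-D3(BJ)/def2-SVP in the gas phase, in electronic energy, between the minima at the two ends of the path. I also note a -18.8 kcal/mol reaction energy at B3LYP-D3(BJ)/def2-SVP in the gas phase, in electronic energy, between the minima at the two ends of the path.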